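Which bonds change in `CS[C:6](=[S:5])[O:3][c:1]1ccc(Oc2ccccc2)cc1>>CS[C:6]([S:5][c:1]1ccc(Oc2ccccc2)cc1)=[O:3]`, and how high is the barrier for that change?

The bond C1-S5 has to be made and the bond C1-O3 has to be broken. As drawn, from left to right, this step is a 1,3 shift of an aryl group from oxygen to sulfur in O-aryl thiono compounds.

Start with the reactant. Its centre is C6, a carbon with three neighbours: S5 through a double bond, O3 through a single bond, and a sulfur atom that carries a methyl group. S5 is a terminal atom here, bonded to C6 alone. O3 bridges two carbons, with C6 on one side and C1 on the other. C1 belongs to a benzene ring, and its two ring neighbours each carry a hydrogen. On the ring position opposite C1 stands a phenoxy group, whose ether oxygen links this ring to a further benzene ring. The aryl group that shifts is the ring bearing C1, together with its phenoxy group, and C1 is its point of attachment.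

The two bonds to C1 are not the whole change, because C6 has to rearrange its own bonds as well. O3-C6 rises to a double bond, and C6-S5 drops to a single bond. What is new in the product is this: C1 bears sulfur, S5 bridges C1 and C6, and O3 is a carbonyl oxygen bonded to C6 alone.

Geometries from B3LYP-D3(BJ)/def2-SVP; on them electronic energies in the gas phase, barriers from the reactant at its lowest located minimum. 45.6 kcal/mol at M06-2X/def2-TZVP, 42.9 kcal/mol at ωB97M-V/def2-TZVP: this step's barrier moves by -2.7 kcal/mol between the two. The moves of 253 steps computed alike in its class have the median -2.6 kcal/mol; between -2.8 kcal/mol and -2.4 kcal/mol fall eight of ten moves: this step lies inside that span. On a next step computed alike the M06-2X/def2-TZVP barrier and the class's median together estimate the barrier that ωB97M-V/def2-TZVP would give, allowance 0.2 kcal/mol: in eight of ten cases or more a counted step stayed within the allowance. Before anything is added, this step's two barriers stand 2.7 kcal/mol apart; the sum with the median, 43.0 kcal/mol, is 0.1 kcal/mol off, within the allowance. This step is itself among the 253 steps counted.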